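Notes to self on one step: `COC(=O)[CH:9]=[N+:1]=[N-:8].C[C:3]#[C:6]c1ccccn1>>COC(=O)[C@@H:9]1[N:1]=[N:8][C:6](c2ccccn2)=[C:3]1C`. Read the drawing before any energies. C9 carries the ester group and one hydrogen, and it is bonded to N1, with N8 at the end of the diazo unit. On the alkyne, C3 carries a methyl group. C6 carries the pyridine ring, attached through the ring carbon next to the ring nitrogen. As drawn, from left to right, this step is a 1,3-dipolar cycloaddition of a diazo compound to an alkyne.

Two bonds form, C9-C3 and N8-C6, so the methyl-bearing carbon ends up bonded to the ester-bearing carbon, and the pyridine-bearing carbon ends up bonded to nitrogen. C9-N1 drops to a single bond, and C3-C6 drops from a triple to a double bond. The ring in the product has five atoms: C9, N1, N8, C6 and C3.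

The saddle point and the minima on both sides were optimised at B3LYP-D3(BJ)/def2-SVP. Every other level here is a single point on those geometries. How high is the barrier at the level of the optimisation? What numbers do the single points at B3LYP/def2-SVP and ωB97X-D/def2-TZVP put in its place?

One convention for these notes: unless something else is named, an energy here is an electronic energy at B3LYP-D3(BJ)/def2-SVP in the gas phase and a barrier is counted from the separated molecules. The reference number in the calculation is a 16.5 kcal/mol barrier in electronic energy above the separated molecules at B3LYP-D3(BJ)/def2-SVP in the gas phase. The first single point comes out with a 24.5 kcal/mol barrier in electronic energy above the separated molecules at B3LYP/def2-SVP//B3LYP-D3(BJ)/def2-SVP in the gas phase. The second single point, with its own functional and basis set, has a 22.9 kcal/mol barrier in electronic energy above the separated molecules at ωB97X-D/def2-TZVP//B3LYP-D3(BJ)/def2-SVP in the gas phase.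

Now the reaction energies, in the same order of levels. The reference is a reaction energy of -49.3 kcal/mol in electronic energy between the separate, relaxed molecules of the two sides at B3LYP-D3(BJ)/def2-SVP in the gas phase. Then comes a reaction energy of -41.2 kcal/mol in electronic energy between the separate, relaxed molecules of the two sides at B3LYP/def2-SVP//B3LYP-D3(BJ)/def2-SVP in the gas phase. The last entry is a reaction energy of -48.5 kcal/mol in electronic energy between the separate, relaxed molecules of the two sides at ωB97X-D/def2-TZVP//B3LYP-D3(BJ)/def2-SVP in the gas phase.

Back to the barrier: how far does each single point stand from the reference? With B3LYP-D3(BJ)/def2-SVP as the reference, B3LYP/def2-SVP//B3LYP-D3(BJ)/def2-SVP gives a barrier, counted from the separated molecules, that is 8.0 kcal/mol higher, in electronic energy in the gas phase. The same question goes to the remaining single point. With B3LYP-D3(BJ)/def2-SVP as the reference, ωB97X-D/def2-TZVP//B3LYP-D3(BJ)/def2-SVP gives a barrier, counted from the separated molecules, that is 6.4 kcal/mol higher, in electronic energy in the gas phase.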